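Notes to self on this one, starting from the drawing. The reactant is `[H]/[N:6]=[CH:7]/C(C)N[C:9](O)([CH3:5])[CH3:3]`. C9 carries a hydroxyl group, an amino nitrogen and two methyl groups; one methyl is C3, the other is C5 with H5 on it. The amino nitrogen leads through a methyl-bearing carbon to C7, the carbon of the imine, and C7 is double-bonded to N6, which has one hydrogen of its own. The product is `CC(N[C:9](O)=[CH2:5])[CH:7]([NH2:6])[CH3:3]`.

Reading one drawing against the other, four bonds are made or lost. C9-C3 breaks and C3-C7 forms, so a whole methyl group moves from C9 to the imine carbon. C5-H5 breaks and N6-H5 forms. C9-C5 rises to a double bond and C7-N6 drops to a single bond. The reacting atoms C9, C3, C7, N6, H5 and C5 make a ring of six atoms at the transition state.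

Now the blind forecast, made from the structures alone. The forecaster reasoned that the oxygen and nitrogen lone pairs on C9 would support positive character there as the methyl group leaves. It expected the methyl group to go over to C7 much as a nucleophile adds to an imine. The forecaster thought that N6 would become basic enough to take H5 only once C3 was largely bound to C7. The proton shift was therefore expected to be a consequence of the heavy-atom move, and C9-C3 should change before C5-H5. The forecaster argued that giving up a carbon-carbon single bond and sharing a methyl carbon between two centres should cost a lot, even with the help at C9. It expected a central transition state, in the middle of the methyl transfer. The proton transfer would then finish afterwards, so that the path would pass one transition state but run in two stages.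

Conventions before any value goes in: unless something else is named, an energy here is an electronic energy at B3LYP-D3(BJ)/def2-SVP in the gas phase, and a barrier is counted from the minimum at the reactant end of the path. Also, the bond orders are of Wiberg's kind, in the IAO basis.

Walking the path from the reactant end, the place to stop is where the methyl carbon sits between its two partners. What to look at there is how C3 is shared and whether H5 has moved. The calculation gives this: at 49% of the stretch of the path in which the bonds change the electronic energy at B3LYP-D3(BJ)/def2-SVP in the gas phase is 70.0 kcal/mol above the minimum at the reactant end of the path, with C3-C7 at 2.11 Å (bond order 0.45), N6-H5 at 1.87 Å (0.10), C9-C3 at 2.40 Å (0.27), C5-H5 at 1.12 Å (0.82). As for the top of the path, the transition state comes at 52% of the stretch of the path in which the bonds change. For the methyl pair and the proton there, at the transition state, C9-C3 is further along than C5-H5, and at the transition state, C3-C7 is further along than N6-H5.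

How high is the climb? The calculation gives a barrier of 70.2 kcal/mol in electronic energy above the minimum at the reactant end of the path at B3LYP-D3(BJ)/def2-SVP in the gas phase. On the same geometries the second method gives a barrier of 78.7 kcal/mol in electronic energy above the minimum at the reactant end of the path at ωB97M-V/def2-TZVP//B3LYP-D3(BJ)/def2-SVP in the gas phase. On the height: the blind forecast of 55.0 kcal/mol for the barrier in electronic energy above the minimum at the reactant end of the path at B3LYP-D3(BJ)/def2-SVP in the gas phase came out 15.2 kcal/mol too low.

On where the transition state lies in terms of bond change: the blind forecast that the transition state would be central does not hold: judged by how far the bond changes have come, the transition state is early.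

Next thing to watch is H5 and its two partners. For the two bonds to H5, along the path C5-H5 and N6-H5 change together. Their midpoints: C5-H5 is half changed at 86% of the stretch of the path in which the bonds change, and N6-H5 is half changed at 86% of that stretch. For the bond from C9 to the methyl group, C9-C3 is half changed at 34% of that stretch. On the sequence: the blind forecast that C9-C3 would change before C5-H5 along the path holds: along the path C9-C3 changes before C5-H5.

At the product end the question is where H5 and C3 have settled. The calculation shows that at 99% of the stretch of the path in which the bonds change the electronic energy at B3LYP-D3(BJ)/def2-SVP in the gas phase is 19.6 kcal/mol above the minimum at the reactant end of the path, with C3-C7 at 1.62 Å (bond order 0.98), N6-H5 at 1.03 Å (0.84), C9-C3 at 2.67 Å (0.01), C5-H5 at 1.87 Å (0.08).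

On the shape of the path: the blind forecast that the path would run in two stages does not hold: along the path the bonds change in one stage.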